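Notes to self on this step. Drawn structures first: `CC(=O)[C:7]#[N+:2][S-:6].[CH2:9]=[O:1]>>CC(=O)[C:7]1=[N:2][S:6][O:1][CH2:9]1`. C7 carries the acetyl group and is triply bonded to N2. N2 has a formal plus charge, and S6 sits at the end of the chain with a formal minus charge and no further group on it. On the other side, C9 carries two hydrogens and is double-bonded to O1. Partner A is `CC(=O)[C:7]#[N+:2][S-:6]`, which bears N2, S6 and C7, and partner B is `[CH2:9]=[O:1]`, which bears O1 and C9. As drawn, from left to right, this step is a 1,3-dipolar cycloaddition of a nitrile sulfide to a carbonyl group. This way round is computed here as a rival to the other one; whether partners of these two kinds take it in an experiment is not said here.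

Which bonds change? Two bonds form, C7-C9 and S6-O1. C9-O1 drops to a single bond, and C7-N2 is drawn double in the product. The product as drawn holds a five-membered ring. Open questions: is there an intermediate between the two ends, how long are the new bonds at the saddle point, which partner gives electrons, and what does the whole thing cost?

Intermediate or not? The path has a single stage, and the saddle point has a single imaginary frequency of 402i cm-1. The optimised structure there shows 1.96 Å for C7-C9 and 2.58 Å for S6-O1 at the transition state. At the other end of the path sit a C7-C9 distance of 1.52 Å at the product end of the path and an S6-O1 distance of 1.71 Å.

Lengths need bond orders beside them. The bond orders are of Wiberg's kind, in the IAO basis and the charges are IAO charges, at B3LYP-D3(BJ)/def2-SVP. How far have the new bonds come at the saddle point? C7-C9 stands at 42% of its change in bond order at the transition state, and S6-O1 stands at 29% of its change in bond order. On average the two forming bonds stand at 36% of their change in bond order. Placing the saddle point on the path, this is an early transition state. The two old multiple bonds show a bond order of 1.99 for C7-N2 at the transition state and a bond order of 1.59 for C9-O1.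

Next, the direction of electron flow. Which partner gives? Partner A has given up 0.16 e of charge at the transition state, and partner B has taken up 0.16 e of charge at the transition state. Where on partner A does the charge change show up? S6 carries -0.02 e on S6 at the reactant end of the path and then 0.25 e on S6 at the transition state. And the frontier orbitals? The gap from the HOMO of partner A to the LUMO of partner B at B3LYP-D3(BJ)/def2-SVP, 5.3 eV, is larger than the gap from the HOMO of partner B to the LUMO of partner A at B3LYP-D3(BJ)/def2-SVP, 4.6 eV.

Now the energies. The level is ωB97M-V/def2-TZVP//B3LYP-D3(BJ)/def2-SVP in the gas phase and the energies are given in electronic energy, unless something else is named; a barrier is counted from the separated molecules. What does it cost to bend each partner into shape? The electronic distortion energy of partner B at B3LYP-D3(BJ)/def2-SVP in the gas phase, 6.9 kcal/mol, is smaller than that of partner A, 17.9 kcal/mol. Against that stands an electronic interaction energy of -17.2 kcal/mol between the two distorted partners at the transition state at B3LYP-D3(BJ)/def2-SVP in the gas phase. The 17.9 kcal/mol of electronic energy to distort partner A, the 6.9 kcal/mol of electronic energy to distort partner B and the electronic interaction energy of -17.2 kcal/mol between them add up to the barrier of 7.6 kcal/mol in electronic energy above the separated molecules at B3LYP-D3(BJ)/def2-SVP in the gas phase.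

How high is the barrier across the methods? On the geometries optimised at B3LYP-D3(BJ)/def2-SVP, the saddle point's and those of the minima on both sides, the barrier in electronic energy above the separated molecules in the gas phase comes to 7.6 kcal/mol at B3LYP-D3(BJ)/def2-SVP, 7.7 kcal/mol at B3LYP-D3(BJ)/6-31G(d), 7.5 kcal/mol at PBE0-D3(BJ)/def2-TZVP, 11.6 kcal/mol at ωB97X-D/def2-SVP and 12.1 kcal/mol at ωB97M-V/def2-TZVP.

Where does the step end? The two sides are separated by a -37.3 kcal/mol reaction energy in electronic energy between the separate, relaxed molecules of the two sides at ωB97M-V/def2-TZVP//B3LYP-D3(BJ)/def2-SVP in the gas phase.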